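Which groups sit on or next to the reacting atoms? The reaction as drawn is `CC(C)(C)O[C:7](/[CH:8]=[CH:2]\[CH:5]=[CH2:4])=[CH2:1]>>CC(C)(C)O[C:7]1=[CH:8][CH:2]=[CH:5][CH2:4][CH2:1]1`. The one substituent on the carbon chain is the tert-butoxy group, and its oxygen is bonded to C7. C7 also carries the methylene end C1 through a double bond, and its third bond runs to C8. C8, C2 and C5 each bear one hydrogen, and C4 is the second methylene end of the chain.

How are the double bonds arranged? Along the chain C1, C7, C8, C2, C5, C4 the drawing shows three double bonds separated by two single bonds, so the reactant is a conjugated triene. The double bond in the middle is C2-C8, and it is drawn cis: C7 and C5 stand on the same side of it.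

What has to change on the way to the product? In the product C1 and C4 are bonded to each other, so the two ends of the chain are joined and a six-membered ring closes, made up of all six chain carbons. C4-C1 is the one new bond, and no bond breaks. C7-C1 drops to a single bond. C2-C8 drops to a single bond. C4-C5 drops to a single bond. C8-C7 rises to a double bond. C5-C2 rises to a double bond. Three double bonds in the chain thus give way to two in the ring, and the product is a cyclohexadiene.

Where does the substituent end up? The tert-butoxy group stays on C7, now a ring atom with a double bond to C8. No hydrogen moves, so C1 and C4 are neighbouring methylene groups of the ring.

How high is the saddle point of this ring closure? Energies are electronic, at B3LYP-D3(BJ)/def2-SVP; the barrier is counted from the minimum at the reactant end of the path; each number in a solvent rests on single points at the gas-phase geometries and is set against the gas phase; 0.5 kcal/mol or less counts as about the same. The closure of the triene to the cyclohexadiene has, in the calculation, a barrier of 20.1 kcal/mol in the gas phase. In the conductor-like model acetonitrile lowers the barrier by 0.3 kcal/mol and toluene lowers it by 0.1 kcal/mol: both count as about the same as in the gas phase. In SMD acetonitrile lowers the barrier by 0.8 kcal/mol and toluene lowers it by 0.6 kcal/mol. For each solvent the two continuum models, the conductor-like one and SMD, give barriers within 0.5 kcal/mol of each other.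

By charge is meant the IAO charge. The labelled atoms are the chain carbons C1, C7, C8, C2, C5 and C4 as drawn, and at them C4-C1 forms, C8-C7 and C5-C2 each rise to a double bond, and C7-C1, C2-C8 and C4-C5 each drop to a single bond. At the transition state the labelled atoms bear about as much charge, signs aside, as at the reactant end of the path. Of every 100 steps computed alike whose labelled atoms bear about as much charge, signs aside, at the transition state, acetonitrile in the conductor-like model lowers the barrier in 48, leaves it about the same in 35 and raises it in 17: this step is one of the 35 with about the same barrier; in SMD acetonitrile lowers this step's barrier.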